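A: In `C[Si](C)(C)C(=O)c1cccc(C#N)c1` the carbonyl carbon carries a trimethylsilyl group and a phenyl ring with a cyano group in the meta position; in `COc1ccc(C(=O)[Si](C)(C)C)cc1` the same carbon carries the trimethylsilyl group and a phenyl ring with a methoxy group in the para position.

B: And the reacting atoms?

A: With labels, the 3-cyanophenyl member runs `C[Si:2](C)(C)[C:8](c1cccc(C#N)c1)=[O:9]>>C[Si:2](C)(C)[O:9][C:8]c1cccc(C#N)c1`. Silicon is Si2, the carbonyl carbon is C8 and its oxygen is O9. Si2-O9 forms, Si2-C8 breaks, and C8-O9 drops to a single bond. C8 ends with two neighbours, the ring and O9.

B: Where does the change sit?

A: The varied group is on C8, an atom that loses a bond. The cyano and methoxy groups stand out on the ring, away from the reacting atoms.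

B: What could one foresee from the structures alone?

A: The forecaster reasoned that an empty orbital would open on C8 as the carbon-oxygen pi bond drained toward silicon. It expected the para methoxy group to feed that orbital and to make O9 a better partner for silicon. The forecaster thought the meta cyano group would leave C8 poorly supported and would make O9 less nucleophilic. The forecaster assumed that methoxy conjugation would stabilise the reactant as well, and that this would eat into the advantage. The forecaster concluded that the 4-methoxyphenyl member would have the lower barrier, and it guessed a size for the gap.

B: How high are the barriers?

A: Barriers are counted from the reactant at its lowest located minimum; unless something else is named they are given in electronic energy, in the gas phase, at ωB97M-V/def2-TZVP//B3LYP-D3(BJ)/def2-SVP. The blind forecast that the 4-methoxyphenyl member would have the lower barrier holds: the barrier in electronic energy above the reactant at its lowest located minimum at ωB97M-V/def2-TZVP//B3LYP-D3(BJ)/def2-SVP in the gas phase for the 3-cyanophenyl member, 29.5 kcal/mol, is higher than that for the 4-methoxyphenyl member, 27.4 kcal/mol.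

B: And the difference?

A: The barrier in electronic energy above the reactant at its lowest located minimum at ωB97M-V/def2-TZVP//B3LYP-D3(BJ)/def2-SVP in the gas phase of the 4-methoxyphenyl member lies 2.1 kcal/mol below that of the 3-cyanophenyl member. The blind forecast of 2.5 kcal/mol for the gap by which the 4-methoxyphenyl member would lie below the other, both barriers taken in electronic energy above the reactant at its lowest located minimum at ωB97M-V/def2-TZVP//B3LYP-D3(BJ)/def2-SVP in the gas phase, came out 0.4 kcal/mol too large, which counts as a hit.

B: Now the transition states. The ring is bonded to C8. How do Si2-C8, and then Si2-O9, compare between the members?

A: Charges are IAO charges and bond orders are Wiberg bond orders in the IAO basis, at B3LYP-D3(BJ)/def2-SVP. The two members are about the same in the Si2-O9 distance, the Si2-C8 distance, the charge on Si2 and the charge on C8, all at the transition state.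

B: What about O9, the atom that takes up silicon?

A: The charges come to -0.46 e on O9 at the transition state of the 3-cyanophenyl member and -0.48 e on O9 at the transition state of the 4-methoxyphenyl member.

B: For the 4-methoxyphenyl member, which silicon bond has come further?

A: Si2-O9 is further along than Si2-C8 at the transition state of the 4-methoxyphenyl member. The transition state is central in both members.

B: Where does the step end?

A: The reaction energy in electronic energy between the separate, relaxed molecules of the two sides at ωB97M-V/def2-TZVP//B3LYP-D3(BJ)/def2-SVP in the gas phase for the 3-cyanophenyl member, 21.7 kcal/mol, and that for the 4-methoxyphenyl member, 21.1 kcal/mol, are about the same.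

B: And the barriers at the level used for the geometries?

A: The barrier in electronic energy above the reactant at its lowest located minimum at B3LYP-D3(BJ)/def2-SVP in the gas phase for the 4-methoxyphenyl member, 34.1 kcal/mol, is lower than that for the 3-cyanophenyl member, 36.2 kcal/mol.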